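The groups at the reacting atoms can be read straight off the drawn reaction: `[CH:5]#[N+:3][NH-:1].CC(=O)N(C)[CH:4]=[CH2:6]>>CC(=O)N(C)[C@H:4]1[CH:5]=[N:3][NH:1][CH2:6]1`. As drawn, from left to right, this step is a 1,3-dipolar cycloaddition of a nitrile imine to an alkene.

What does the first molecule, `[CH:5]#[N+:3][NH-:1]`, carry? It is a chain of three heavy atoms, C5, N3 and N1. C5 bears one hydrogen and is joined to N3 by a triple bond. N3 bears the formal positive charge and no hydrogen. N1 bears one hydrogen and the formal negative charge. Neither end of the chain carries any group beyond its hydrogen.

What does the second molecule, `[CH2:6]=[CH:4]N(C)C(C)=O`, carry? Its two alkene carbons are C4 and C6. C6 is a methylene end. C4 bears one hydrogen and an amide nitrogen, and that nitrogen also carries a methyl group and an acetyl group.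

Which new bonds join the two molecules? Two bonds form: C5-C4 and N1-C6. The carbon end of the chain meets the alkene carbon that bears the amide nitrogen, and the nitrogen end of the chain meets the methylene end.

Which bonds already present change as drawn? C4-C6 drops to a single bond. C5-N3, a triple bond in the first molecule, becomes a double bond. The formal charges on N3 and N1 are gone.

What shape do the reacting atoms take at the saddle point? There, C4, C5, N3, N1 and C6 form a ring of five atoms.

What is new in the product, `CC(=O)N(C)[C@H:4]1[CH:5]=[N:3][NH:1][CH2:6]1`? It is a neutral molecule with a new ring of five atoms, and C5-N3 is the one double bond of that ring. C4 is now a stereocentre that bears the amide nitrogen, and N1 keeps its hydrogen.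

Counted from the separated molecules: electronic energies, gas phase, geometries from B3LYP-D3(BJ)/def2-SVP throughout. Between B3LYP/def2-SVP and B3LYP-D3(BJ)/def2-SVP this step's barrier moves by -6.5 kcal/mol: from 14.9 kcal/mol to 8.4 kcal/mol. Among the 173 steps of its class computed alike the median move is -6.6 kcal/mol; between -7.9 kcal/mol and -5.7 kcal/mol lie eight of ten: this step lies inside that span. For a next step of this class computed alike: add the class's median to the barrier at B3LYP/def2-SVP and allow for 1.3 kcal/mol: in eight of ten or more of these steps the sum lay that near the barrier at B3LYP-D3(BJ)/def2-SVP. This step's own sum, 8.3 kcal/mol, misses its barrier at B3LYP-D3(BJ)/def2-SVP by 0.1 kcal/mol: within the allowance; taken as it is, the barrier at B3LYP/def2-SVP misses that at B3LYP-D3(BJ)/def2-SVP by 6.5 kcal/mol; this step is one of the 173 steps counted.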